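Two bonds have to be made in `C/[N+:2]([O-:3])=[CH:9]/c1ccccc1Cl.CC(=O)[C:1]#[CH:5]>>CC(=O)[C:1]1=[CH:5][C@@H:9](c2ccccc2Cl)[N:2](C)[O:3]1`: C9-C5 and O3-C1. C9 is the carbon bound to N2 and carries the benzene ring with its chlorine. C5 is the end of the alkyne that bears hydrogen. C1 is the alkyne carbon that bears the acetyl group, and O3 is the oxygen with the negative formal charge, on N2 with its positive one. C9-N2 drops to a single bond, and the triple bond C5-C1 becomes a double bond. The drawn product has a five-membered ring of C1, C5, C9, N2 and O3, and the formal charges are gone.

As drawn, from left to right, this step is a 1,3-dipolar cycloaddition of a nitrone to an alkyne.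

What does it cost to reach the saddle point? There the reacting atoms form a ring of five atoms. The saddle point and the minima on both sides were optimised at B3LYP-D3(BJ)/def2-SVP. The level is B3LYP-D3(BJ)/def2-SVP in the gas phase, the energies are given in electronic energy and a barrier is counted from the separated molecules, unless something else is named. For the climb from the nitrone and the alkyne, the calculation finds a 5.3 kcal/mol barrier at B3LYP-D3(BJ)/def2-SVP in the gas phase, in electronic energy, above the separated molecules.

And what separates the two ends of the step? Between the starting molecules and the ring stands a -48.8 kcal/mol reaction energy at B3LYP-D3(BJ)/def2-SVP in the gas phase, in electronic energy, between the separate, relaxed molecules of the two sides.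

How much do these two numbers depend on the level? Each further level is a single point on the structures just named. The first of them keeps the basis set of the optimisation, and the saddle point comes out with a 3.6 kcal/mol barrier at PBE0-D3(BJ)/def2-SVP//B3LYP-D3(BJ)/def2-SVP in the gas phase, in electronic energy, above the separated molecules. In electronic energy in the gas phase, the change from B3LYP-D3(BJ)/def2-SVP to PBE0-D3(BJ)/def2-SVP//B3LYP-D3(BJ)/def2-SVP lowers the barrier, counted from the separated molecules, by 1.7 kcal/mol. For the two ends of the step, the computed value is a -56.4 kcal/mol reaction energy at PBE0-D3(BJ)/def2-SVP//B3LYP-D3(BJ)/def2-SVP in the gas phase, in electronic energy, between the separate, relaxed molecules of the two sides.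

What happens when both functional and basis set are exchanged, as in M06-2X/6-311+G(d,p)? The climb to the saddle point now stands as a 9.9 kcal/mol barrier at M06-2X/6-311+G(d,p)//B3LYP-D3(BJ)/def2-SVP in the gas phase, in electronic energy, above the separated molecules. In electronic energy in the gas phase, the change from B3LYP-D3(BJ)/def2-SVP to M06-2X/6-311+G(d,p)//B3LYP-D3(BJ)/def2-SVP raises the barrier, counted from the separated molecules, by 4.6 kcal/mol. The ring product then lies at a -49.9 kcal/mol reaction energy at M06-2X/6-311+G(d,p)//B3LYP-D3(BJ)/def2-SVP in the gas phase, in electronic energy, between the separate, relaxed molecules of the two sides.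

One level remains, ωB97M-V/def2-TZVP, and the questions are those of the other levels: how high is the saddle point, and what lies between the two ends? The ends of the step are separated by a -51.4 kcal/mol reaction energy at ωB97M-V/def2-TZVP//B3LYP-D3(BJ)/def2-SVP in the gas phase, in electronic energy, between the separate, relaxed molecules of the two sides. The saddle point has a 10.0 kcal/mol barrier at ωB97M-V/def2-TZVP//B3LYP-D3(BJ)/def2-SVP in the gas phase, in electronic energy, above the separated molecules. In electronic energy in the gas phase, the change from B3LYP-D3(BJ)/def2-SVP to ωB97M-V/def2-TZVP//B3LYP-D3(BJ)/def2-SVP raises the barrier, counted from the separated molecules, by 4.7 kcal/mol.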